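Which bonds have to be made and broken in `CS[C:6](=[S:3])[O:9][c:7]1ccccc1C(C)C>>CS[C:6]([S:3][c:7]1ccccc1C(C)C)=[O:9]`? The labels settle it: C7-S3 forms and C7-O9 breaks. C7 is the ring carbon of the aryl group, bonded to O9 on the left and to S3 on the right. In the drawn structures O9-C6 rises to a double bond and C6-S3 drops to a single bond. The ring of six carbons stays whole, with the isopropyl group on the carbon next to C7, and the methyl-bearing sulfur stays on C6. The step drawn here, read from left to right, is a 1,3 shift of an aryl group from oxygen to sulfur in O-aryl thiono compounds.

On which structures do the energies stand? The saddle point and the minima on both sides were optimised at B3LYP-D3(BJ)/def2-SVP, and every other level named here is a single point on those geometries. Two questions are open. How high is the barrier at each level, and how far does each single point lie from the geometry's own level? Here the level is B3LYP-D3(BJ)/def2-SVP in the gas phase, energies are told in electronic energy and a barrier is measured from the reactant at its lowest located minimum, save where something else is named.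

Start with the barrier. The optimised saddle point comes out with a 39.9 kcal/mol barrier in electronic energy above the reactant at its lowest located minimum at B3LYP-D3(BJ)/def2-SVP in the gas phase. The single points begin with a 40.0 kcal/mol barrier in electronic energy above the reactant at its lowest located minimum at B3LYP/def2-SVP//B3LYP-D3(BJ)/def2-SVP in the gas phase. Next comes a 44.8 kcal/mol barrier in electronic energy above the reactant at its lowest located minimum at M06-2X/def2-TZVP//B3LYP-D3(BJ)/def2-SVP in the gas phase. The remaining single point gives a 44.6 kcal/mol barrier in electronic energy above the reactant at its lowest located minimum at ωB97X-D/def2-SVP//B3LYP-D3(BJ)/def2-SVP in the gas phase.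

What separates the two ends of the path? The optimised minima give a -13.1 kcal/mol reaction energy in electronic energy between the reactant and the product, each at its lowest located minimum at B3LYP-D3(BJ)/def2-SVP in the gas phase. The single points begin with a -13.1 kcal/mol reaction energy in electronic energy between the reactant and the product, each at its lowest located minimum at B3LYP/def2-SVP//B3LYP-D3(BJ)/def2-SVP in the gas phase. Next comes a -12.4 kcal/mol reaction energy in electronic energy between the reactant and the product, each at its lowest located minimum at M06-2X/def2-TZVP//B3LYP-D3(BJ)/def2-SVP in the gas phase. The remaining single point gives a -12.7 kcal/mol reaction energy in electronic energy between the reactant and the product, each at its lowest located minimum at ωB97X-D/def2-SVP//B3LYP-D3(BJ)/def2-SVP in the gas phase.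

That leaves the distance of each barrier from the geometry's own level, taken in the same order. Set against B3LYP-D3(BJ)/def2-SVP, B3LYP/def2-SVP//B3LYP-D3(BJ)/def2-SVP moves the barrier, counted from the reactant at its lowest located minimum, by 0.1 kcal/mol: the two values count as about the same; both barriers are in electronic energy in the gas phase. The second single point is the next to ask about. Set against B3LYP-D3(BJ)/def2-SVP, M06-2X/def2-TZVP//B3LYP-D3(BJ)/def2-SVP raises the barrier, counted from the reactant at its lowest located minimum, by 4.9 kcal/mol; both barriers are in electronic energy in the gas phase. One single point remains. Set against B3LYP-D3(BJ)/def2-SVP, ωB97X-D/def2-SVP//B3LYP-D3(BJ)/def2-SVP raises the barrier, counted from the reactant at its lowest located minimum, by 4.7 kcal/mol; both barriers are in electronic energy in the gas phase.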